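The bonds to be made and broken in `C[CH2:9][OH:7].C/[N:5]=[CH:3]/C1OCCO1>>C[CH:9]=[O:7].C[NH:5][CH2:3]C1OCCO1` belong to two moving hydrogens: H9 passes from C9 to C3, with H9-C9 breaking and H9-C3 forming, and H7 passes from O7 to N5, with O7-H7 breaking and H7-N5 forming. The molecule that gives up both hydrogens is ethanol: C9 bears a methyl group, one further hydrogen, H9 and the hydroxyl oxygen O7, and O7 bears H7. The molecule that takes them up is an imine with a double bond between N5 and C3. N5 bears a methyl group, and C3 bears one hydrogen and a saturated ring, attached through the ring carbon that stands between both ring oxygens. That ring has five atoms: three carbons and two oxygens. C9-O7 rises to a double bond, and the alcohol has become acetaldehyde. C3-N5 drops to a single bond: in the secondary amine now formed, N5 bears the former H7 and C3 bears the former H9. A card (the numbers of one class's reactions, counted together) of this reaction's class rests on 54 reactions that we have computed ourselves; each is, as drawn, an uncatalysed transfer of two hydrogens from an alcohol to an imine; without exception they pair an alkanol, a primary alcohol, or a secondary alcohol with a methyl group on the carbinol carbon, with an imine of formaldehyde, an N-methyl aldimine of another aldehyde or an imine of acetone; their size: 7 to 11 non-hydrogen atoms in all. A barrier counts from the separated molecules; all energies are electronic, at ωB97M-V/def2-TZVP//B3LYP-D3(BJ)/def2-SVP in the gas phase. The card's barriers have a median of 29.4 kcal/mol; eight of ten lie between 28.1 kcal/mol and 31.3 kcal/mol. The card's test on itself: each member is left out in turn and given the median of the others; the mean absolute error is 1.0 kcal/mol, and 85% of the estimates lie within two kcal/mol. For this reaction, left out of the count, the card says 29.5 kcal/mol. Calculated, this reaction's barrier is 28.7 kcal/mol. The range of eight in ten of the card's barriers has this one inside it. Estimate and calculation lie 0.8 kcal/mol apart, the estimate too high; on the mean the card errs by 1.0 kcal/mol, so this miss is about as large. At the saddle point, H9-C3 spans 1.51 Å to 1.54 Å over the card's middle eight tenths, is estimated at 1.53 Å and calculated at 1.51 Å; H7-N5 spans 1.10 Å to 1.16 Å over the card's middle eight tenths, is estimated at 1.14 Å and calculated at 1.19 Å; H9-C9 spans 1.26 Å to 1.29 Å over the card's middle eight tenths, is estimated at 1.28 Å and calculated at 1.29 Å; O7-H7 spans 1.32 Å to 1.47 Å over the card's middle eight tenths, is estimated at 1.38 Å and calculated at 1.29 Å.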